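`N#Cc1ccc([C:7]([CH2:2][CH2:6][CH:5]=[CH2:8])=[CH2:9])cc1`

A para-cyanophenyl ring sits on C7, and it is the one substituent in the molecule. C7 also carries a double bond to the methylene end C9 and a single bond to the methylene C2. C2 is joined to a second methylene, C6, and C6 is joined to C5, which carries a double bond to the methylene end C8. The reacting chain therefore runs C9, C7, C2, C6, C5, C8. The step as drawn is `N#Cc1ccc([C:7]([CH2:2][CH2:6][CH:5]=[CH2:8])=[CH2:9])cc1>>N#Cc1ccc([C:7](=[CH2:2])[CH2:9][CH2:8][CH:5]=[CH2:6])cc1`. The aryl ring and its cyano group are drawn alike on both sides of the arrow. Reading across it, C8-C9 forms and C6-C2 breaks. C5-C6 rises to a double bond, and so does C2-C7; C8-C5 drops to a single bond, and so does C7-C9.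

As drawn, from left to right, this step is a Cope rearrangement. The molecules on the two sides of this step are the same, though atoms have changed places: the step is degenerate.

From these structures one would expect the aryl group on C7 to stabilise a radical centre as it builds up there. The forecaster reasoned that this should pull the barrier below that of the unsubstituted parent diene. It pictured a diyl-like transition state. It reasoned that such a state should have C8-C9 well developed before C6-C2 had lengthened much. The forecaster argued that a degenerate step should place the transition state at the centre. It expected one smooth path through a single transition state with no hidden intermediate.

In what comes next, the level is B3LYP-D3(BJ)/def2-SVP in the gas phase, the energies are given in electronic energy and a barrier is counted from the minimum at the reactant end of the path, unless something else is named. Likewise, the bond orders are of Wiberg's kind, in the IAO basis and the charges are IAO charges.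

Watch C8-C9 and C6-C2 here: once 23% of the stretch of the path in which the bonds change lies behind, the electronic energy at B3LYP-D3(BJ)/def2-SVP in the gas phase has come to 19.7 kcal/mol above the minimum at the reactant end of the path; C8-C9 measures 2.23 Å (bond order 0.21), C6-C2 measures 1.62 Å (0.90).

Where does the transition state lie? The transition state lies at 51% of the stretch of the path in which the bonds change. The blind forecast that the transition state would be central holds: judged by how far the bond changes have come at the transition state, 51% on average (under 40% early, over 60% late), the transition state is central; the per cent of the stretch says where it lies on the way, which is another measure. At the transition state the reacting atoms form a ring of six atoms, in a chair.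

What do C8-C9 and C6-C2 look like there? Once 51% of the stretch of the path in which the bonds change lies behind, the electronic energy at B3LYP-D3(BJ)/def2-SVP in the gas phase has come to 29.0 kcal/mol above the minimum at the reactant end of the path; C8-C9 measures 1.77 Å (bond order 0.70), C6-C2 measures 1.78 Å (0.69).

How high is the barrier? The climb comes out as a 36.2 kcal/mol barrier at ωB97M-V/def2-TZVP//B3LYP-D3(BJ)/def2-SVP in the gas phase, in electronic energy, above the minimum at the reactant end of the path. Beside it stands a 29.0 kcal/mol barrier at B3LYP-D3(BJ)/def2-SVP in the gas phase, in electronic energy, above the minimum at the reactant end of the path. The blind forecast of 30.0 kcal/mol for the barrier in electronic energy above the minimum at the reactant end of the path at B3LYP-D3(BJ)/def2-SVP in the gas phase proved 1.0 kcal/mol too high, which counts as a hit.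

Do C8-C9 and C6-C2 change together or one after the other? C8-C9 has made half of its change by 40% of the stretch of the path in which the bonds change, and C6-C2 has made half of its change by 60% of that stretch. The blind forecast that C8-C9 would change before C6-C2 along the path holds: along the path C6-C2 lags behind C8-C9. As to the course of the path as a whole, the forecast that the path would run in one stage holds: along the path the bonds change in one stage.

On the far side of the top, watch C8-C9 and C6-C2 once more: once 99% of the stretch of the path in which the bonds change lies behind, the electronic energy at B3LYP-D3(BJ)/def2-SVP in the gas phase has come to 10.1 kcal/mol above the minimum at the reactant end of the path; C8-C9 measures 1.58 Å (bond order 0.95), C6-C2 measures 2.60 Å (0.06).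

The point at 99% of that stretch is not the path's end: its energy stands 10.1 kcal/mol above the minimum at the product end of the path. The calculation gives a reaction energy of 0.0 kcal/mol at B3LYP-D3(BJ)/def2-SVP in the gas phase, in electronic energy, between the minima at the two ends of the path.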